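Notes to self, two reactions to keep apart.

The hydrogen member: `C[c:2]1[n:9][n:8][cH:4][n:7][n:11]1.[CH:10]#[CH:6]>>C[C@@:2]12[N:9]=[N:8][C@@H:4]([N:7]=[N:11]1)[CH:6]=[CH:10]2`

The hydroxymethyl member: `C[c:2]1[n:9][n:8][cH:4][n:7][n:11]1.OC[C:6]#[CH:10]>>C[C@@:2]12[N:9]=[N:8][C@@H:4]([N:7]=[N:11]1)[C:6](CO)=[CH:10]2`

The two reactions shown share their class: either one, taken from left to right as drawn, is a Diels-Alder reaction of an azine with an alkyne.

Same in both: the left-hand side holds the azine, a six-membered ring running C2, N9, N8, C4, N7, N11, with a methyl group on C2 and a hydrogen on C4, plus an alkyne, C10 triple-bonded to C6, with a hydrogen on C10. The right-hand side of each is one molecule. Two bonds form, C2-C10 and C4-C6, in both members. No connection between two atoms is gone, but the drawn bond types change. C10-C6 goes from triple to double. C2-N9, C2-N11, N7-C4 and N8-C4 each drop to a single bond. N9-N8 and N11-N7 each rise to a double bond. On the right, C2 and C4 are bridgeheads joined by three two-atom bridges: N9 and N8, N11 and N7, C10 and C6. The changed group is the one on C6: a hydrogen in the hydrogen member, a hydroxymethyl group in the hydroxymethyl member. It sits directly on C6 on each side, on an atom whose bonds change: an alkyne carbon on the left, a double-bonded carbon attached to C4 on the right.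

Right-hand side less left-hand side, taken between the separate, relaxed molecules of the two sides: that is either member's reaction energy; the level B3LYP-D3(BJ)/def2-SVP and the gas phase are common to the four reaction energies; lower means further towards the negative; at 1.0 kcal/mol or less apart, two reaction energies are too close to call; the structures of reactants and products were optimised once, at B3LYP-D3(BJ)/def2-SVP, and their harmonic frequencies come from that level too; zero-point correction means adding, for each molecule, the energy that its harmonic vibrations keep at absolute zero.

Taken in electronic energy, the reaction energy is -41.8 kcal/mol in the hydrogen member's case and -42.7 kcal/mol in the hydroxymethyl member's, 0.9 kcal/mol from each other: no lower member is named.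

In the zero-point-corrected energy the hydrogen member shows a reaction energy of -37.6 kcal/mol, the hydroxymethyl member one of -38.9 kcal/mol; the hydroxymethyl member's reaction energy is the lower of the two, by 1.3 kcal/mol.

On paper, the hydroxymethyl member's reaction forwards and the hydrogen member's backwards add up to an exchange, whose energy is the hydroxymethyl member's reaction energy less the hydrogen member's.

The step from electronic energy to the zero-point-corrected energy changes the reaction energy of the hydrogen member by +4.2 kcal/mol and that of the hydroxymethyl member by +3.8 kcal/mol; the difference was -0.9 kcal/mol and becomes -1.3 kcal/mol: a change of 0.4 kcal/mol.

For this class the count runs over 100 pairs, which draw on 84 reactions: the median sizes are 3.5 kcal/mol for the shift of a reaction energy and 0.3 kcal/mol for the change of a difference; in eight pairs out of ten the change stays at 0.5 kcal/mol or less; ranking is possible in electronic energy for 82 pairs: in the zero-point-corrected energy the ranking comes out the same in 75, opposite in none, too close to call in 7; this pair was itself counted for the class.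

In the case of one more pair from this class, the difference in electronic energy serves as the estimate in the zero-point-corrected energy, to within 0.5 kcal/mol eight times out of ten; in 75 of the 82 ranked pairs the lower member stays the same; one reaction energy alone shifts by 3.5 kcal/mol in the median, at least double the 0.3 kcal/mol of a difference; the 0.5 kcal/mol reflects how the differences scatter, not how accurate the harmonic treatment is.

This pair's own difference changes by 0.4 kcal/mol between the two settings, within the rule's 0.5 kcal/mol; the call is too close in electronic energy; in the zero-point-corrected energy the lower reaction energy belongs to the hydroxymethyl member.

How often such an estimate holds was counted on some computed cases of the class; for further cases it may hold less often.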